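`COc1ccc([C:3]2=[CH:4][O:5][C@@H:8]2C)cc1`

A para-methoxyphenyl group sits on C3 and a methyl group on C8 in the reaction as drawn: `COc1ccc([C:3]2=[CH:4][O:5][C@@H:8]2C)cc1>>COc1ccc(/[C:3]([CH:4]=[O:5])=[CH:8]\C)cc1`. As drawn, from left to right, this step is a four-electron ring opening of a 2H-oxete. The reactant, `COc1ccc([C:3]2=[CH:4][O:5][C@@H:8]2C)cc1`, holds C3, C4, O5 and C8 in a four-membered ring. C3 and C4 share the double bond of that ring, and C4 bears one hydrogen and is joined to O5. C8 is the one stereocentre of the reactant: it bears a hydrogen and the methyl group, and it closes the ring through its bonds to O5 and C3. The product, `C/[CH:8]=[C:3](/[CH:4]=[O:5])c1ccc(OC)cc1`, is an open-chain unsaturated aldehyde with no stereocentre. O5-C8 breaks. O5-C4 rises to a double bond, which gives the aldehyde group on C3. C4-C3 drops to a single bond. C3-C8 rises to a double bond, drawn with the methyl group on C8 cis to the aryl group on C3. The geometries are those optimised in the gas phase, and a solvent model enters by single-point energies on them; all barriers rest on electronic energies from B3LYP-D3(BJ)/def2-SVP; a barrier is counted from the reactant at its lowest located minimum. This step's barrier stands at 23.8 kcal/mol in the gas phase and at 23.1 kcal/mol in a conductor-like polarizable continuum model of toluene, and the shift is -0.7 kcal/mol. Taking the 318 counted steps of the class together, the shift of the barrier has -0.9 kcal/mol as its median and -1.3 kcal/mol to -0.4 kcal/mol as the span of eight in ten; this step, itself counted, lies within that span. For a further step that belongs to this class, its barrier in the gas phase less 0.9 kcal/mol stands for the one in the conductor-like model of toluene; the margin on that is 0.5 kcal/mol (so far does the span reach from its median); such a margin leaves the continuum model's own error aside; at 0.5 kcal/mol the margin is over half of the median's 0.9 kcal/mol: the rule says which way the barrier shifts rather than how far. With this step's own numbers the rule reads 23.8 kcal/mol less 0.9 kcal/mol, or 22.9 kcal/mol; computed in the conductor-like model of toluene, the barrier is 23.1 kcal/mol, and that leaves 0.2 kcal/mol, inside the margin; without the 0.9 kcal/mol of the rule the gap is 0.7 kcal/mol.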